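`COC[C:1]#[C:7][CH2:8][O:4][S@:2](C)=O`

A methoxymethyl group sits on C1, a methyl group and a doubly bonded oxygen sit on S2, and the methylene carbon C8 carries two hydrogens and O4; C7 has only its two carbon neighbours, in `COC[C:1]#[C:7][CH2:8][O:4][S@:2](C)=O>>COC[C:1](=[C:7]=[CH2:8])[S@@:2](C)(=O)=[O:4]`. The step drawn here, read from left to right, is a [2,3] rearrangement of a propargyl sulfinate to an allenyl sulfone. The left-hand molecule is the propargyl sulfinate: C1 and C7 share a triple bond, C7 is bonded to C8, and O4 joins C8 to S2 by single bonds. The right-hand molecule is the allenyl sulfone: C1, C7 and C8 stand in a row joined by two double bonds, with C8 as the terminal methylene. C1 carries the methoxymethyl group and S2, and S2 carries its methyl group and two doubly bonded oxygens. New on the product side is the C1-S2 bond. The C8-O4 bond is gone. C7-C8 rises to a double bond. C1-C7 is triple on the left and double on the right. O4-S2 rises to a double bond. The sulfur is tied to C1 on the right, and C8 has no bond to any heteroatom there.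

All energies are electronic energies in the gas phase; reaction energies are differences between the reactant and the product, each at its lowest located minimum; the geometries come from B3LYP-D3(BJ)/def2-SVP and stay the same at both levels. The reaction energy of this step is -1.9 kcal/mol at B3LYP-D3(BJ)/def2-SVP, -16.4 kcal/mol at B3LYP-D3(BJ)/def2-TZVP; that is a shift of -14.5 kcal/mol. Over 78 counted steps of this class, the shift has a median of -14.3 kcal/mol, eight of ten from -15.3 kcal/mol to -13.1 kcal/mol; this step, one of those counted, lies inside that span. With a further step of this class in hand, take 14.3 kcal/mol off its reaction energy at B3LYP-D3(BJ)/def2-SVP to estimate the one at B3LYP-D3(BJ)/def2-TZVP, give or take 1.2 kcal/mol, as far as that span reaches from the median; what the margin covers is the shift's spread among the counted steps, not the error of either level. Applied to this step, the rule turns -1.9 kcal/mol into -16.2 kcal/mol (less 14.3 kcal/mol); the value computed at B3LYP-D3(BJ)/def2-TZVP is -16.4 kcal/mol; 0.2 kcal/mol apart, inside the margin.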